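How high is the barrier of this step, and what does its transition state look like: `CC(C)/[C:8](=[C:5](\C)[O:9][C:3](C)=O)[C:1](C(F)(F)F)=[O:2]>>CC(C)/[C:8]([C:5](C)=[O:9])=[C:1](\C(F)(F)F)[O:2][C:3](C)=O`?

Begin with what a forecaster could see, and what not. The forecaster had the structures and the changing bonds in hand, and no computed number. Read the drawing the same way. On the left the acetyl carbon C3 is bonded to O9, and O9 is bonded to C5. C8 carries the isopropyl group and stands between C5 and C1. C1 carries the trifluoromethyl group and the carbonyl oxygen O2. On the right C3 is bonded to O2. So O2-C3 forms and O9-C3 breaks. In the same step C1-C8 rises to a double bond and C5-O9 rises to a double bond, while O2-C1 drops to a single bond and C8-C5 drops to a single bond.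

The step drawn here, read from left to right, is a 1,5-shift of an acyl group between the two oxygens of an enol ester of a 1,3-dicarbonyl compound.

The forecaster pictured the acetyl carbon passing through a roughly tetrahedral arrangement on its way across. It expected that arrangement to be the main geometric cost. The forecaster reasoned that the trifluoromethyl group on C1 would make O2 a poor nucleophile, and that this would raise the barrier. The forecaster thought O9 a relatively good leaving oxygen. It reasoned that these two effects should make O2-C3 a little longer than O9-C3 at the transition state. The forecaster expected a geometry close to the midpoint; that should make the transition state central.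

Now to the geometry in the calculation. The acetyl carbon is held by O9-C3 measuring 1.38 Å at the reactant end of the path. The optimised saddle point has O9-C3 measuring 1.74 Å at the transition state. The forecast of 1.92 Å for O9-C3 was 0.18 Å too long. On the other side of C3, the same structure has O2-C3 measuring 1.74 Å. Regarding the forming bond, the forecast of 2.00 Å for O2-C3 was 0.26 Å too long. O2-C3 at the transition state, 1.74 Å, and O9-C3, 1.74 Å, are about the same. Then comes O2-C3 measuring 1.38 Å at the product end of the path.

Next come the electrons: the charges are IAO charges and the bond orders are of Wiberg's kind, in the IAO basis, at B3LYP-D3(BJ)/def2-SVP. The two bonds at C3 show O2-C3 with a bond order of 0.46 at the transition state and O9-C3 with a bond order of 0.47. The carbon-carbon bonds of the backbone have C1-C8 with a bond order of 1.40 and C8-C5 with a bond order of 1.28. Its carbon-oxygen bonds have C5-O9 with a bond order of 1.44 and O2-C1 with a bond order of 1.39. The acetyl carbon itself carries 0.54 e on C3 at the reactant end of the path and 0.55 e on C3 at the transition state.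

How far has each bond at C3 come? O2-C3 stands at 46% of its change in bond order, and O9-C3 stands at 53% of its change in bond order. The two forming and breaking bonds have made 50% of their change in bond order on average, with a synchronicity of 0.93 at the transition state. The blind forecast that the transition state would be central holds: this is a central transition state.

The motion across the saddle point has a single imaginary frequency of 369i cm-1. Of the stretching of the two forming and breaking bonds in the imaginary mode, O2-C3 makes up 49%.

That leaves the energy. Barriers are counted from the reactant at its lowest located minimum; unless something else is named they are given in free energy (low modes after Grimme, 1 M), in the gas phase, at ωB97M-V/def2-TZVP//B3LYP-D3(BJ)/def2-SVP. The overall step comes with a reaction energy of -1.9 kcal/mol in free energy (low modes after Grimme, 1 M) between the separate, relaxed molecules of the two sides at ωB97M-V/def2-TZVP//B3LYP-D3(BJ)/def2-SVP in the gas phase. As for the climb itself, the barrier in free energy (low modes after Grimme, 1 M) above the reactant at its lowest located minimum in the gas phase, always with the saddle point and the minima on both sides as optimised at B3LYP-D3(BJ)/def2-SVP, comes to 16.5 kcal/mol at B3LYP-D3(BJ)/def2-SVP, 20.7 kcal/mol at M06-2X/6-311+G(d,p), 21.1 kcal/mol at M06-2X/6-31G(d), 16.1 kcal/mol at PBE0-D3(BJ)/def2-SVP and 18.4 kcal/mol at ωB97M-V/def2-TZVP. The blind forecast of 30.0 kcal/mol for the barrier in free energy (low modes after Grimme, 1 M) above the reactant at its lowest located minimum at ωB97M-V/def2-TZVP//B3LYP-D3(BJ)/def2-SVP in the gas phase was 11.6 kcal/mol too high.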